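Student: Which bonds have to be made and broken in `CCC(=O)[N-:3][N+:4](C)=[CH2:5].CCO[C:9]#[CH:7]>>CCO[C:9]1=[CH:7][N:3](C(=O)CC)[N:4](C)[CH2:5]1`?

Tutor: Two bonds have to be made, C5-C9 and N3-C7, and none breaks; C5-N4 drops to a single bond, and C9-C7 drops from a triple to a double bond. As drawn, from left to right, this step is a 1,3-dipolar cycloaddition of an azomethine imine to an alkyne. The azomethine imine on the left has a chain of three atoms: N3, N4 and C5. N3 bears the formal negative charge and a propanoyl group, bonded through its carbonyl carbon. N4, in the middle, bears the formal positive charge and a methyl group, and C5 is a methylene end, double-bonded to N4. The other molecule on the left is a terminal alkyne: C7 carries a single hydrogen, and C9 carries an ethoxy group through its oxygen. On the right stands one molecule, with a five-membered ring and no formal charges. Its ring atoms run N3, N4, C5, C9, C7 and back to N3. C5 is now a ring methylene between N4 and C9, and the ring's carbon-carbon double bond is C9-C7, with the ethoxy group on C9 and the hydrogen on C7. N3 and N4 are both neutral ring nitrogens with three bonds each.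

A reaction energy is the difference between the separate, relaxed molecules of the two sides; the two levels differ in how the energy is computed, not in the structures: the geometries are those of B3LYP-D3(BJ)/def2-SVP; all energies are electronic energies in the gas phase. For this step the calculation gives a reaction energy of -71.3 kcal/mol at B3LYP-D3(BJ)/def2-SVP and of -70.9 kcal/mol at ωB97M-V/def2-TZVP; that is a shift of +0.4 kcal/mol. Among the 448 steps counted for this class, the shift has a median of +1.9 kcal/mol, eight of ten from +0.8 kcal/mol to +3.0 kcal/mol; this step, one of those counted, lies under that span. Given a further step of the class, the class's rule gives that step's reaction energy at ωB97M-V/def2-TZVP as the one at B3LYP-D3(BJ)/def2-SVP plus 1.9 kcal/mol; 1.1 kcal/mol is the margin, that span's farthest reach from its median; what the margin covers is the shift's spread among the counted steps, not the error of either level; a margin of more than half the median (1.1 kcal/mol on 1.9 kcal/mol) leaves the sign of the shift settled in eight cases of ten and its size open between +0.8 kcal/mol and +3.0 kcal/mol: what carries over is which way, not how far. On this step: -71.3 kcal/mol plus 1.9 kcal/mol gives -69.4 kcal/mol; the value computed at ωB97M-V/def2-TZVP is -70.9 kcal/mol, a gap of 1.5 kcal/mol, outside the margin; the rule aside, only 0.4 kcal/mol separates the value at B3LYP-D3(BJ)/def2-SVP from the value at ωB97M-V/def2-TZVP: the estimate lies further off than that.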